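The bonds that form and break at copper belong to this step: `Cn1nc(-c2nnc(-c3cc[c:3]([Br:4])cc3)o2)c2ccccc21.[Cu:1]<-1(<-[n]2ccccc2-c2cccc[n]21)[N:2]1CCCC1=O>>[Cu:1]<-1([Br:4])(<-[n]2ccccc2-c2cccc[n]12)([c:3]1ccc(cc1)-c1oc(-c2c3ccccc3n(C)n2)nn1)[N:2]1C(CCC1)=O`. In the drawing Cu1-C3 and Cu1-Br4 form, and C3-Br4 breaks. What happens here is an oxidative addition of an aryl halide to a neutral copper complex. The organic partner is a benzene ring that carries Br4 on C3, and the ring carbon opposite C3 is bonded to a five-membered oxadiazole ring. That oxadiazole is bonded in turn to an indazole unit with a methyl group on nitrogen. The two molecules form a single complex at the start. The source of the energies and coordinates is a neural network potential named OrbMol v2. In the drawing an arrow marks a bond for which the ligand gives both electrons. The ligands of Cu1 at the start include bipyridine and a deprotonated pyrrolidinone. The two pyridine rings are six-membered and joined carbon to carbon, and both of their nitrogen atoms are attached to Cu1. N2 is the nitrogen of the five-membered lactam ring, bonded to Cu1 and to the carbonyl carbon.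

The drawing leaves several matters open. Is the aryl bromide already attached to the metal in the first structure? The aryl halide is not yet bound to Cu1 at the start, and its approach is part of the climb. Which spin state do the structures carry? All three points were computed with paired spins, as a singlet. How far apart do C3 and Br4 stand along the path? In the first minimum C3-Br4 is 1.90 Å, at the saddle point 2.25 Å, in the second minimum 2.93 Å. How firmly is the new aryl group held by the metal? Cu1-C3 is 2.04 Å in the transition structure and 1.89 Å in the second minimum. What distance separates the metal from the incoming bromine? At the saddle point Cu1-Br4 is 2.37 Å, in the second minimum 2.31 Å. What becomes of the angles around Cu1? The angle C3-Cu1-Br4 is 61° in the transition structure and 88° in the second minimum. The angle N2-Cu1-C3 is 93° in the transition state and 84° in the second minimum. Does the lactam nitrogen stay at a fixed distance from the metal? Cu1-N2 runs from 1.96 Å at the transition state to 1.88 Å in the second minimum. In the end structure, Cu1 carries C3, Br4, N2 and both pyridine nitrogen atoms.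

The energies complete the walk. OrbMol v2 approximates ωB97M-V/def2-TZVPD; a small network trained at that level on like steps corrected the electronic energies. Zero-point energy is left out of the electronic energies. The zero is the starting minimum, with gas-phase electronic energy, unless noted. The path from the complex to the product passes through a saddle point 34.9 kcal/mol above the start in electronic energy. The barrier is counted from a single arrangement and conformer of the partners, and a lower one is not ruled out. The step ends 26.5 kcal/mol above its start in electronic energy. The same saddle point corresponds to 33.5 kcal/mol as the free energy of activation at 298 K and one atmosphere (low modes after Grimme). The free energy of the step at 298 K comes to 24.7 kcal/mol. Thermal terms were taken from the potential without the correction. Copper holds one nitrogen of the chelating ligand only loosely at the end of this step.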